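The forecaster could see two drawn structures, the list of changing bonds and nothing numerical. The reactant is `[H]/N=N\[C:7](=[O+:2]\[CH2-:5])[CH3:3]` and the product is `[H]/N=N\[C:7]([O:2][CH3:5])=[CH2:3]`. Reading the drawings side by side, H3 sits on the methyl carbon C3 in the reactant and on C5 in the product. C3-H3 breaks and C5-H3 forms. The formal charges on O2 and C5 in the reactant are gone in the product, which is drawn neutral. The reacting atoms H3, C3, C7, O2 and C5 make a ring of five atoms at the transition state.

The forecaster reasoned that the charged reactant was a high-energy species and that the neutral product should be much the better off. It reasoned that so much driving force would give an early transition state. On the geometry the forecaster expected C3-H3 to be only moderately stretched, and it expected C5-H3 to be still long. The breaking bond should then be the shorter of the two.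

On the barrier, the forecaster thought that two things would keep it from being very small. The small ring should force a bent angle at H3. The forecaster also pictured the electron density on C5 as standing perpendicular to the heavy-atom frame, so that some twisting of the methylene or methyl group would be needed, and it thought that this twisting would cost part of the delocalisation. The forecaster argued that the diazene group on C7 would take up some electron density and make C5 a poorer base, which should push the barrier up. It thought that the same group would acidify the methyl hydrogens, which should partly make up for that. From those opposing effects the forecaster guessed its barrier.

The RGD1 data set reports no path followed from this saddle point at a DFT level; it assigned the saddle point to this reaction with a trained classifier. The saddle point and the energies are the set's: electronic energies at B3LYP-D3/TZVP in the gas phase, each side as the set optimised it. Ours, at B3LYP-D3(BJ)/def2-SVP on the set's geometries, are the bond orders (Wiberg, IAO basis) and the IAO charges.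

Begin with the hydrogen and the carbon that gives it up. The optimised saddle point has C3-H3 measuring 1.32 Å at the transition state. For this breaking bond, the forecast of 1.27 Å for C3-H3 is 0.05 Å shorter than the calculated value and counts as a hit. Turning to the receiving carbon, the same geometry shows C5-H3 measuring 1.60 Å. On the forming bond: the forecast of 1.58 Å for C5-H3 is 0.02 Å shorter than the calculated value and counts as a hit.

The bond orders say how far each bond has changed in this one picture. The calculation finds C3-H3 with a bond order of 0.57 and C5-H3 with a bond order of 0.37. As shares of the whole change, C3-H3 has made 40% of its change in bond order, and C5-H3 has made 38% of its change in bond order. The blind forecast that the transition state would be early holds: this is an early transition state.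

Now the energies. The product side gives a reaction energy that comes to -38.9 kcal/mol. The way back has a reverse barrier above the product that comes to 56.9 kcal/mol. In the forward direction the computed result is an 18.0 kcal/mol barrier above the reactant. As to that height, the blind forecast of 17.0 kcal/mol for the barrier lies 1.0 kcal/mol under the calculated value and counts as a hit.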